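`N#CCCC[N:6]1[C:2](=O)[N:4](CCCC#N)[C:8]1=O`

A: Start with the ring. It has four atoms, nitrogen and carbon in alternation. The nitrogens N6 and N4 each carry a chain of three methylene groups ending in a cyano group. The carbons C2 and C8 each carry a carbonyl oxygen, and each is bonded to both ring nitrogens.

B: And the step itself?

A: The drawing is `N#CCCC[N:6]1[C:2](=O)[N:4](CCCC#N)[C:8]1=O>>N#CCCC[N:6]=[C:2]=O.N#CCCC[N:4]=[C:8]=O`

A: The step drawn here, read from left to right, is an uncatalysed cycloreversion of an isocyanate dimer (a 1,3-diazetidine-2,4-dione), computed in the gas phase.

A: N6-C8 and C2-N4 break, while N6-C2 and N4-C8 rise to a double bond. The two products are the same molecule as drawn, each with one chain on its nitrogen.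

B: How high is the barrier, and how many numbers can that one saddle point carry?

A: Take the convention first: the level is ωB97M-V/def2-TZVP//B3LYP-D3(BJ)/def2-SVP in the gas phase, the energies are given in electronic energy and a barrier is counted from the reactant at its lowest located minimum, unless something else is named. The calculation places the step at a 35.5 kcal/mol barrier in electronic energy above the reactant at its lowest located minimum at ωB97M-V/def2-TZVP//B3LYP-D3(BJ)/def2-SVP in the gas phase.

B: That is the bare electronic energy. What is the next term?

A: Zero-point energy is the vibrational energy that a molecule holds even in its lowest vibrational state. With it, the step has a 33.5 kcal/mol barrier in electronic energy with zero-point energy above the reactant at its lowest located minimum at ωB97M-V/def2-TZVP//B3LYP-D3(BJ)/def2-SVP in the gas phase.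

B: And enthalpy?

A: Here the step shows a 33.6 kcal/mol barrier in enthalpy above the reactant at its lowest located minimum at ωB97M-V/def2-TZVP//B3LYP-D3(BJ)/def2-SVP in the gas phase.

B: Free energy?

A: The harmonic treatment brings a 33.0 kcal/mol barrier in free energy (harmonic, 1 atm) above the reactant at its lowest located minimum at ωB97M-V/def2-TZVP//B3LYP-D3(BJ)/def2-SVP in the gas phase. Grimme's handling of the low modes brings a 33.2 kcal/mol barrier in free energy (low modes after Grimme, 1 atm) above the reactant at its lowest located minimum at ωB97M-V/def2-TZVP//B3LYP-D3(BJ)/def2-SVP in the gas phase.

B: What does the standard state do to these two?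

A: The molar state gives a 33.0 kcal/mol barrier in free energy (harmonic, 1 M) above the reactant at its lowest located minimum at ωB97M-V/def2-TZVP//B3LYP-D3(BJ)/def2-SVP in the gas phase. For the low-mode treatment, it gives a 33.2 kcal/mol barrier in free energy (low modes after Grimme, 1 M) above the reactant at its lowest located minimum at ωB97M-V/def2-TZVP//B3LYP-D3(BJ)/def2-SVP in the gas phase.

B: Is there a figure for the shift itself?

A: The barrier, counted from the reactant at its lowest located minimum, falls by 2.3 kcal/mol when free energy (low modes after Grimme, 1 M) takes the place of electronic energy at B3LYP-D3(BJ)/def2-SVP in the gas phase.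

B: From where is the count taken? Every number so far starts at the lowest minimum of the reactant.

A: The minimum at the reactant end of the path is a starting point of its own. Counted from there, the calculation finds a 35.5 kcal/mol barrier in electronic energy above the minimum at the reactant end of the path at ωB97M-V/def2-TZVP//B3LYP-D3(BJ)/def2-SVP in the gas phase.

B: Where does the step lead?

A: The calculation gives a reaction energy of 8.5 kcal/mol in electronic energy between the minima at the two ends of the path at B3LYP-D3(BJ)/def2-SVP in the gas phase. The step has a reaction energy of 12.5 kcal/mol in electronic energy between the minima at the two ends of the path at ωB97M-V/def2-TZVP//B3LYP-D3(BJ)/def2-SVP in the gas phase.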